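Bonds to make and break, by label, in `CC[C@]1(C(=O)OC)C[C@H:1]2[C:2](=O)[O:4][C@@H:8]1[CH:3]=[CH:9]2>>O=[C:2]=[O:4].CC[C@]1(C(=O)OC)C[CH:1]=[CH:9][CH:3]=[CH:8]1`: C1-C2 and C8-O4 break, and no new bond appears between atoms that were apart.

The step drawn here, read from left to right, is a retro-Diels-Alder loss of carbon dioxide from the bicyclic adduct of a 2-pyrone and an alkene.

Notes on the left side: it's one molecule, a bicycle with C1 and C8 as bridgeheads, joined by three bridges of two atoms each. Bridge one is the lactone unit: C2, which carries the carbonyl oxygen, and O4. Bridge two is the ring alkene, with C9 bonded to C1 and C3 bonded to C8. Bridge three is a methylene on C1, bonded to an unlabelled carbon on C8, and that unlabelled carbon carries an ethyl group and a methyl ester. Neighbours at the reacting atoms: C1 has one hydrogen, the methylene, C2 and C9; C8 has one hydrogen, O4, C3 and the carbon with the ethyl and ester groups.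

The right side is two molecules. One is carbon dioxide, built from C2, O4 and the carbonyl oxygen of the lactone; O4-C2 rises to a double bond. The other is a cyclohexadiene, and its single ring is six-membered. In it, C1-C9 rises to a double bond, C3-C8 rises to a double bond, and C9-C3 drops to a single bond. C1 and C8 are stereocentres on the left and doubly bonded ring carbons on the right, each with one hydrogen.

By reaction energy is meant the difference between the separate, relaxed molecules of the two sides; both levels are run on one set of geometries, from B3LYP-D3(BJ)/def2-SVP; electronic energies in the gas phase are used throughout.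

At B3LYP-D3(BJ)/def2-SVP this step's reaction energy is -2.1 kcal/mol; at ωB97M-V/def2-TZVP it is -1.0 kcal/mol: the reaction energy shifts by +1.1 kcal/mol.

Within the class, over 384 counted steps, shifts run from +0.7 kcal/mol to +2.7 kcal/mol in eight cases of ten, with a median of +1.5 kcal/mol; this step, one of those counted, lies inside that span.

Given a further step of the class, its reaction energy at B3LYP-D3(BJ)/def2-SVP plus 1.5 kcal/mol stands for the one at ωB97M-V/def2-TZVP; the margin is 1.2 kcal/mol (how far the span above reaches from its median); that margin is on the change of level alone.

This step by the rule: -2.1 kcal/mol plus 1.5 kcal/mol comes to -0.6 kcal/mol; at ωB97M-V/def2-TZVP the calculation gives -1.0 kcal/mol; 0.4 kcal/mol apart, inside the margin.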